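Before anything can be claimed about this step, the step itself has to be on the table: `n1n[nH]nc1-c1c(cccc1)-c1ccc(Cn2c([c:1]([C:8](C)=[CH2:7])nc2CCC)C(O)=O)cc1.C[CH:6]C>>n1c(CCC)n(Cc2ccc(cc2)-c2ccccc2-c2nn[nH]n2)c([c:1]1[C:8](C)[CH2:7][CH:6](C)C)C(=O)O`.

The forecaster pictured a secondary radical attacking the terminal carbon C7 and leaving a tertiary radical on C8 that would be conjugated with the ring. What would such an attack cost? The forecaster reasoned that a fairly nucleophilic radical should suit a somewhat electron-poor ring. It expected polar charge transfer to lower the barrier a little. It also thought that the neighbouring acid group and the substituted ring nitrogen might twist the alkene out of the ring plane and give back part of that gain. The forecaster expected a strongly exothermic step and therefore an early transition state with a long forming bond. It argued that dispersion contact between the radical and the large substrate would stabilise the reactants and survive only in part at the saddle point. That loss should add a bit to the barrier. And how long would the forming bond be? The forecaster judged that the secondary radical and the stabilised product would make the transition state slightly later than minimal and early all the same, though it was mistaken about the stabilised product, which makes a transition state earlier, not later.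

Each of those claims needs a number, but first it must be settled what the drawing itself can vouch for. C6 is the radical carbon of the isopropyl radical. C7 is a methylene carbon doubly bonded to C8, and C8 carries a methyl group and the ring carbon C1. In the product C7-C6 is a new bond and C7-C8 turns into a single bond.

In kind, the step is an addition of a carbon radical at the methylene carbon of a vinyl arene.

Any energy needs its terms stated: values are gas-phase electronic energy, measured from the complex of the two partners.

The source of both energies and geometries is the neural network potential OrbMol v2.

What separates the two sides of the step? The calculation assigns them a reaction energy that comes to -27.3 kcal/mol between the minima at either end.

And how high is the climb? Here the step faces a barrier that comes to 11.0 kcal/mol. The blind forecast of 6.0 kcal/mol for the barrier turned out 5.0 kcal/mol too low. The barrier starts from a single arrangement and conformer of the partners, and a lower one is not ruled out.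

That leaves the geometry, and three bonds have to be examined one at a time. What happens to the alkene bond? The optimised structures show C7-C8 measuring 1.33 Å in the path's first minimum, C7-C8 at 1.36 Å at the saddle and C7-C8 at 1.50 Å at the product end.

What about the link between C8 and the ring? The same three structures give a C8-C1 length of 1.48 Å at the reactant end of the path, C8-C1 at 1.46 Å at the saddle point and C8-C1 at 1.41 Å at the path's end.

The remaining question concerns the bond that defines the step. The new bond stands with C7-C6 at 1.54 Å at the product end and C7-C6 at 2.33 Å in the transition structure. The forecast of 2.32 Å for C7-C6 proved 0.01 Å too short. The potential approximates ωB97M-V in def2-TZVPD.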